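If we trade one oxygen for one sulfur on the alkyne, what happens to the barrier and to the two new bonds of the ring? Let us put the methylthio case on the board: `C=C/[CH:1]=[N+:9](/C)[CH2-:3].CS[C:7]#[CH:4]>>C=C[C@@H:1]1[N:9](C)[CH2:3][CH:4]=[C:7]1SC`. On the left partner, C1 carries the vinyl group and is double-bonded to N9, which bears a methyl group and the positive charge. C3 is the methylene end, with the negative charge. On the right partner, C7 carries the group and C4 carries a hydrogen, and the two are joined by the triple bond. C1-C7 forms and C3-C4 forms, and the five atoms C1, N9, C3, C4 and C7 make up the new ring. C1-N9 drops to a single bond, and C4-C7 drops to a double bond.

The methoxy member runs the same reaction with `[CH:4]#[C:7]OC` in place of `[CH:4]#[C:7]SC`. The one change stands on C7, an atom that gains a bond in this step. C4, its neighbour, gains the other new bond. So we have some open questions. How high is the barrier in each member? How far has the bond at C7 come at each saddle point? Does C3-C4, one atom away from the change, feel anything? And where does each reaction end?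

A word on our energies: unless the sentence names something else, read every energy as electronic energy at ωB97M-V/def2-TZVP on geometries from B3LYP-D3(BJ)/def2-SVP in the gas phase and every barrier as measured from the separated molecules. For the barrier itself, going from the methoxy member to the methylthio member lowers the barrier in electronic energy above the separated molecules at ωB97M-V/def2-TZVP//B3LYP-D3(BJ)/def2-SVP in the gas phase by 2.9 kcal/mol, from 1.0 kcal/mol to -1.9 kcal/mol.

Now we look at the two saddle points, and here bond orders are Wiberg bond orders in the IAO basis, at B3LYP-D3(BJ)/def2-SVP. The group stands on C7. The bond to ask about next is C1-C7. In the calculation, the share of its change in bond order that C1-C7 has made at the transition state of the methoxy member, 18%, is larger than that at the transition state of the methylthio member, 11%. We turn to C3-C4, and to the mean of the two forming bonds. The two members are about the same in the mean share of their change in bond order that the two forming bonds have made and the share of its change in bond order that C3-C4 has made, all at the transition state. Within the methoxy member, we can set the two forming bonds against each other: at the transition state of the methoxy member, C3-C4 and C1-C7 are about equally far along. How evenly do the two bonds change in each member? The synchronicity at the transition state of the methoxy member, 0.96, is larger than that at the transition state of the methylthio member, 0.69. And where on the path do these saddle points stand? The transition state is early in both members.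

At the other end of the path stands the ring itself, `C=C[C@H]1C(SC)=CCN1C` for the methylthio member and `C=C[C@H]1C(OC)=CCN1C` for the methoxy member. Setting the two side by side, the reaction energy in electronic energy between the separate, relaxed molecules of the two sides at ωB97M-V/def2-TZVP//B3LYP-D3(BJ)/def2-SVP in the gas phase for the methoxy member, -92.5 kcal/mol, is lower than that for the methylthio member, -84.7 kcal/mol. We come back to the barrier once more, on the geometries' own terms: the barrier in electronic energy above the separated molecules at B3LYP-D3(BJ)/def2-SVP in the gas phase for the methoxy member, -0.1 kcal/mol, is higher than that for the methylthio member, -4.5 kcal/mol.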